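Let us begin with the bonds you have to make and break, and for those you need the labelled atoms in front of you: `O=c1o[cH:4][c:3](-c2ccccc2)[cH:5][cH:7]1.Br[C:6]#[CH:1]>>O=C1O[C@H:4]2[C:3](c3ccccc3)=[CH:5][C@@H:7]1[CH:1]=[C:6]2Br`. As drawn, from left to right, this step is a Diels-Alder reaction of a 2-pyrone with an alkyne. Two bonds form, C7-C1 and C4-C6, and none breaks.

What stands on the left? The first molecule is a six-membered ring of five carbons and one oxygen. The ring oxygen is bonded to C4 and to the carbonyl carbon, and from C4 the ring runs through C3 and C5 to C7, which is bonded back to that carbonyl carbon. As drawn, C3-C4 and C7-C5 are the double bonds of the ring. The second molecule is bromoethyne, two carbons joined by the triple bond C1-C6.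

What sits at the reacting atoms? C4 carries a hydrogen and the ring oxygen, and C7 carries a hydrogen and the carbonyl carbon. C1 carries a hydrogen and C6 the bromine. C7 pairs with the hydrogen-bearing end of the alkyne, and C4 with the bromine-bearing end. The phenyl group stands on C3, next to C4.

And on the right? There is one bicyclic molecule, with C4 and C7 as its bridgeheads. Three bridges of two atoms link them: the ring oxygen with the carbonyl carbon, C3 with C5, and C6 with C1. C3-C5 rises to a double bond, C3-C4 and C7-C5 each drop to a single bond, and C1-C6 is now a double bond.

The comparison is of electronic energies in the gas phase; by reaction energy is meant the difference between the separate, relaxed molecules of the two sides; both levels are run on one set of geometries, from B3LYP-D3(BJ)/def2-SVP. For this step the calculation gives a reaction energy of -41.7 kcal/mol at M06-2X/def2-TZVP and of -46.9 kcal/mol at ωB97M-V/def2-TZVP, a shift of -5.2 kcal/mol. In this class, with 389 steps counted, the median shift is -4.9 kcal/mol, with eight of ten between -5.9 kcal/mol and -4.3 kcal/mol; this step, one of those counted, lies inside that span. As to a further step of the class, take 4.9 kcal/mol off the value at M06-2X/def2-TZVP, and the result estimates that step's reaction energy at ωB97M-V/def2-TZVP, with a margin of 1.0 kcal/mol (how far that span reaches from its median); it is the shift's spread that the margin measures: how near either level comes to the true value is another matter. On this step: -41.7 kcal/mol less 4.9 kcal/mol gives -46.6 kcal/mol, against -46.9 kcal/mol at ωB97M-V/def2-TZVP, 0.3 kcal/mol away, inside the margin.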